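Take the bonds that have to be made and broken, label by label, and read them off this reaction: `C[c:5]1[n:2][n:4][cH:1][n:6][n:7]1.c1ccc(S[CH:3]=[CH2:10])cc1>>C[C@:5]12[N:2]=[N:4][C@H:1]([N:6]=[N:7]1)[C@@H:3](Sc1ccccc1)[CH2:10]2`. As drawn, from left to right, this step is a Diels-Alder reaction of an azine with an alkene or allene. What do you have on the left? One molecule is a tetrazine, a ring of six atoms with four nitrogens and two carbons, and a methyl group on one of those carbons. The other is a vinyl group joined through sulfur to a phenyl ring. Which atoms meet? C5, the ring carbon with the methyl group, takes C10, the methylene end of the vinyl group: C5-C10 forms. C1, the ring carbon with a hydrogen, takes C3, the vinyl carbon with the sulfur: C1-C3 forms. Which bonds are gone? As drawn, no pair of bonded atoms comes apart, and you find the changes among the bonds that stay. C10-C3 drops to a single bond. In the old ring, C5-N2, C5-N7, N4-C1 and N6-C1 each drop to a single bond, while N2-N4 and N7-N6 each rise to a double bond. What do you see on the right? You see one molecule, with C5 and C1 as its bridgeheads and three bridges between them, each of two atoms: N2-N4, N7-N6 and C10-C3. A single level serves throughout, B3LYP-D3(BJ)/def2-SVP in the gas phase, for geometries and harmonic frequencies too; the two reaction energies told here are taken between the separate, relaxed molecules of the two sides, as the product side's energy less the reactant side's; the class is one in which two molecules become one. The electronic reaction energy of this step, -21.6 kcal/mol, becomes -17.2 kcal/mol with zero-point energy: the correction amounts to +4.4 kcal/mol. The correction is a change in zero-point energy, the energy that every vibration keeps even at absolute zero: two molecules end as one, so free motion has turned into further vibrations, and the product side holds more zero-point energy. Across all classes, over 22,029 computed steps in which two molecules become one (none larger than 28 non-hydrogen atoms), the median correction is +4.5 kcal/mol, four in five from +3.4 kcal/mol to +5.6 kcal/mol; a step of an unknown class can go by this: add 4.5 kcal/mol to its electronic reaction energy, give or take 1.1 kcal/mol. That margin comes from the classes counted, most of them cycloadditions, and holds less often outside them. For the 586 steps counted in this class alone the correction has a median of +4.1 kcal/mol and spans +3.6 kcal/mol to +4.6 kcal/mol in four cases of five; this step's own correction lies inside that range. The finer rule puts the reaction energy with zero-point energy of a further step of the class at its electronic reaction energy plus 4.1 kcal/mol, margin 0.5 kcal/mol, as far as that range reaches from the median; such a margin covers the correction alone and says nothing of how accurate either reaction energy is. The coarser rule, worked on this step, gives -17.1 kcal/mol where the calculation has -17.2 kcal/mol: 0.1 kcal/mol apart, inside the coarser rule's margin of 1.1 kcal/mol. With the class's median instead, -21.6 kcal/mol plus 4.1 kcal/mol makes -17.5 kcal/mol, 0.3 kcal/mol away from the computed -17.2 kcal/mol, inside the class's margin of 0.5 kcal/mol; of the two the rule by the count of molecules lands nearer.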